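`FC(F)(F)c1cccc(/[CH:2]=[CH:9]/[O:6][CH2:8][C:5]#[CH:3])c1`

As drawn, a benzene ring bearing a trifluoromethyl group at the meta position sits directly on C2, one end of the C2-C9 double bond; the other end, C9, carries O6, and O6 is joined through the methylene carbon C8 to the alkyne C5-C3, whose terminal carbon C3 bears one hydrogen: `FC(F)(F)c1cccc(/[CH:2]=[CH:9]/[O:6][CH2:8][C:5]#[CH:3])c1>>FC(F)(F)c1cccc([C@H:2]([CH:3]=[C:5]=[CH2:8])[CH:9]=[O:6])c1`. The step drawn here, read from left to right, is a propargyl Claisen-type [3,3]-sigmatropic rearrangement to an allene. The reactant is a propargyl vinyl ether, in which O6 links the vinyl carbon C9 to the propargylic carbon C8. C2 and C9 each carry one hydrogen, and the aryl ring and O6 stand trans across C2-C9. The six atoms C2, C9, O6, C8, C5 and C3 make up one open chain, and its two ends, C2 and C3, are unconnected in the reactant. The product is an aldehyde with an allene on its alpha carbon. C2-C3 forms and joins the two ends of the chain, while O6-C8 breaks and the ether linkage is gone. C9-O6 rises to a double bond, the carbonyl of the aldehyde, with C9 as the formyl carbon, and C2-C9 drops to a single bond. C5-C3 is a triple bond in the reactant and a double bond in the product, and C8-C5 rises to a double bond. C3, C5 and C8 thereby make up the allene, with C8 as its methylene end and C3 as the end attached to C2. In the product, C2 carries four different groups: hydrogen, the aryl ring, the formyl carbon C9 and the allene carbon C3. It is a stereocentre, drawn in one configuration. Both levels are run on one set of geometries, from B3LYP-D3(BJ)/def2-SVP; a reaction energy is the difference between the reactant and the product, each at its lowest located minimum; the comparison is of electronic energies in the gas phase. At B3LYP/def2-SVP this step's reaction energy is -16.7 kcal/mol; at B3LYP-D3(BJ)/def2-SVP it is -19.1 kcal/mol; that is a shift of -2.4 kcal/mol. For this class (197 counted steps), the shift has a median of -1.7 kcal/mol, eight of ten from -3.2 kcal/mol to -0.1 kcal/mol; this step, one of those counted, lies inside that span. With a further step of this class in hand, the reaction energy at B3LYP-D3(BJ)/def2-SVP is estimated as the one at B3LYP/def2-SVP less 1.7 kcal/mol, give or take 1.6 kcal/mol, as far as that span reaches from the median; what the margin covers is the shift's spread among the counted steps, not the error of either level. Worked on this step, -16.7 kcal/mol less 1.7 kcal/mol makes -18.4 kcal/mol; the value computed at B3LYP-D3(BJ)/def2-SVP is -19.1 kcal/mol, 0.7 kcal/mol away, inside the margin.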